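What is drawn at the reacting atoms? In `N#[C:3][NH:9]/[C:2](N)=[N:5]/N>>[H]/[N:9]=[C:2](\N)[N:5](N)[C:3]#N`, the carbon C2 bears an amino group, a single bond to N9 and a double bond to N5. N9 carries one hydrogen and the cyano group, whose carbon is C3. N5 carries an amino group of its own through a nitrogen-nitrogen single bond. Reactant and product are isomers, both open-chain and both drawn uncharged.

A carbon-nitrogen bond forms, a carbon-nitrogen bond breaks, a carbon-nitrogen single bond becomes a double bond and a carbon-nitrogen double bond becomes a single bond: this pattern the step shares with the other members of its class, steps that start from one molecule, all from a public data set, all recomputed at one level.

Of a structure only the changing bonds, and which of them have an atom in common, decide on membership; 9 non-hydrogen atoms is the largest member's size.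

Which bonds change among these atoms? The cyano carbon C3 changes its nitrogen partner: N5-C3 forms and N9-C3 breaks. Between the two nitrogens and C2, N9-C2 rises to a double bond and C2-N5 drops to a single bond.

Which atoms take part at the saddle point? There C2, N5, C3 and N9 form a ring of four atoms.

What is new in the product? N5 now bears the cyano group, its amino group and a single bond to C2, with no hydrogen on it. N9 has lost the cyano group and bears one hydrogen and its double bond to C2, and C2 bears that double bond, the amino group and N5.

B3LYP-D3(BJ)/def2-SVP for energies, geometries and harmonic frequencies alike, an ideal gas at 298.15 K and 1 atm; in this class one molecule passes through the saddle point, and barriers count from the minimum at the reactant end of the path.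

Zero-point energy, thermal enthalpy and entropy all change on the way up; the first two changes, and minus the temperature times the third, make the electronic barrier a free energy of activation.

In free energy the barrier of this step reads 38.4 kcal/mol, in electronic energy 38.7 kcal/mol: they differ by the correction, -0.3 kcal/mol.

In the 76 steps counted for this class the median correction is -1.8 kcal/mol, four in five from -3.2 kcal/mol to -0.7 kcal/mol; this step's correction lies over that range.

Taking 1.8 kcal/mol off the electronic barrier of each of these steps gave the one in free energy to within 1.4 kcal/mol in at least four cases in five: the margin to keep.

The rule's answer for this step is 36.9 kcal/mol, the calculated barrier 38.4 kcal/mol; they part by 1.5 kcal/mol: outside the margin.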